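Take the step `C/[C:3](=[CH:8]/[C:1](C1OCCO1)=[O:4])[O:9][SiH3:7]>>C[C:3](/[CH:8]=[C:1](/C1OCCO1)[O:4][SiH3:7])=[O:9]`: O4-Si7 has to form and O9-Si7 has to break. The step drawn here, read from left to right, is a 1,5-shift of a silyl group between the two oxygens of a silyl enol ether of a 1,3-dicarbonyl compound. In the same step, C1-C8 gains double-bond character, C3-O9 rises to a double bond, O4-C1 drops to a single bond and C8-C3 drops to a single bond. So the silyl group moves from one oxygen to the other, across the chain of C3, C8 and C1.

What, then, do you quote as the barrier of this step? How high is it, and does the number stay put when you change the kind of energy, the level or the medium? You need a reference point. Here it is: the level is ωB97M-V/def2-TZVP//B3LYP-D3(BJ)/def2-SVP in the gas phase and the energies are given in electronic energy, unless something else is named; a barrier is counted from the minimum at the reactant end of the path.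

Begin with the bare electronic energy, where the calculation gives a 3.3 kcal/mol barrier in electronic energy above the minimum at the reactant end of the path at ωB97M-V/def2-TZVP//B3LYP-D3(BJ)/def2-SVP in the gas phase. Now add the vibrations, one term at a time. What does zero-point energy do? It brings a 3.2 kcal/mol barrier in electronic energy with zero-point energy above the minimum at the reactant end of the path at ωB97M-V/def2-TZVP//B3LYP-D3(BJ)/def2-SVP in the gas phase. And enthalpy? There you read a 2.7 kcal/mol barrier in enthalpy above the minimum at the reactant end of the path at ωB97M-V/def2-TZVP//B3LYP-D3(BJ)/def2-SVP in the gas phase. Free energy is the next kind, and the climb comes out as a 4.3 kcal/mol barrier in free energy (harmonic, 1 atm) above the minimum at the reactant end of the path at ωB97M-V/def2-TZVP//B3LYP-D3(BJ)/def2-SVP in the gas phase.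

The treatment of low modes after Grimme places the entropy of each vibration between that of a harmonic oscillator and that of a free rotor, the softer the vibration the closer to the rotor, and it leaves zero-point energy and enthalpy harmonic. With that treatment you have a 3.8 kcal/mol barrier in free energy (low modes after Grimme, 1 atm) above the minimum at the reactant end of the path at ωB97M-V/def2-TZVP//B3LYP-D3(BJ)/def2-SVP in the gas phase. What about the standard state? Change it, and the harmonic treatment shows a 4.3 kcal/mol barrier in free energy (harmonic, 1 M) above the minimum at the reactant end of the path at ωB97M-V/def2-TZVP//B3LYP-D3(BJ)/def2-SVP in the gas phase. The treatment after Grimme, at that standard state, shows a 3.8 kcal/mol barrier in free energy (low modes after Grimme, 1 M) above the minimum at the reactant end of the path at ωB97M-V/def2-TZVP//B3LYP-D3(BJ)/def2-SVP in the gas phase.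

Now keep the geometries and change the level. The barrier in electronic energy above the minimum at the reactant end of the path in the gas phase, always with the saddle point and the minima on both sides as optimised at B3LYP-D3(BJ)/def2-SVP, comes to 4.0 kcal/mol at B3LYP-D3(BJ)/def2-SVP, 3.1 kcal/mol at M06-2X/6-31G(d), 3.8 kcal/mol at ωB97X-D/def2-SVP, 4.0 kcal/mol at ωB97X-D/def2-TZVP and 3.3 kcal/mol at ωB97M-V/def2-TZVP. How far does each of these stand from the level of the geometries? Going from B3LYP-D3(BJ)/def2-SVP to M06-2X/6-31G(d)//B3LYP-D3(BJ)/def2-SVP, in electronic energy in the gas phase, moves the barrier, counted from the minimum at the reactant end of the path, by 0.9 kcal/mol, which counts as about the same. Going from B3LYP-D3(BJ)/def2-SVP to ωB97X-D/def2-SVP//B3LYP-D3(BJ)/def2-SVP, in electronic energy in the gas phase, moves the barrier, counted from the minimum at the reactant end of the path, by 0.2 kcal/mol, which counts as about the same. Going from B3LYP-D3(BJ)/def2-SVP to ωB97X-D/def2-TZVP//B3LYP-D3(BJ)/def2-SVP, in electronic energy in the gas phase, moves the barrier, counted from the minimum at the reactant end of the path, by 0.0 kcal/mol, which counts as about the same.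

And the medium? Take the continuum models one solvent at a time. Going from the gas phase to a conductor-like polarizable continuum model of toluene at B3LYP-D3(BJ)/def2-SVP, in electronic energy, moves the barrier, counted from the minimum at the reactant end of the path, by 0.6 kcal/mol, which counts as about the same. Going from the gas phase to the SMD (solvation model based on density) continuum model of toluene at B3LYP-D3(BJ)/def2-SVP, in electronic energy, moves the barrier, counted from the minimum at the reactant end of the path, by 0.6 kcal/mol, which counts as about the same. Going from the gas phase to a conductor-like polarizable continuum model of acetonitrile at B3LYP-D3(BJ)/def2-SVP, in electronic energy, lowers the barrier, counted from the minimum at the reactant end of the path, by 1.1 kcal/mol. Going from the gas phase to the SMD (solvation model based on density) continuum model of acetonitrile at B3LYP-D3(BJ)/def2-SVP, in electronic energy, lowers the barrier, counted from the minimum at the reactant end of the path, by 1.4 kcal/mol.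

Where does the step lead? The step shows a -1.4 kcal/mol reaction energy in electronic energy between the minima at the two ends of the path at ωB97M-V/def2-TZVP//B3LYP-D3(BJ)/def2-SVP in the gas phase. It also shows a -1.0 kcal/mol reaction energy in electronic energy between the minima at the two ends of the path at B3LYP-D3(BJ)/def2-SVP in the gas phase.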